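All four paths start from the same two molecules. One is `C/[N+:8]([CH2-:9])=[CH:6]/[C:3](C)=O`. Its N8 carries a methyl group and the formal positive charge; N8 is joined by a double bond to C6, which bears the acetyl group, and by a single bond to the methylene end C9, which carries the formal negative charge. The other is `C/[CH:1]=[CH:2]/CC#N`, an alkene with a methyl group on C1 and a cyanomethyl group on C2. The two outer carbons of the first molecule, C6 and C9, each take up one alkene carbon. Two bonds form on every path, and C1-C2 and C6-N8 each drop to a single bond. Every product is a five-membered ring holding one nitrogen atom.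

The fork has two pairings of atoms and, within each, two shapes. In one pairing, drawn as `C/[N+:8]([CH2-:9])=[CH:6]/[C:3](C)=O.C/[CH:1]=[CH:2]/CC#N>>C[N:8]1[CH2:9][C@@H:1](C)[C@H:2](CC#N)[C@H:6]1[C:3](C)=O`, C6-C2 and C9-C1 form, giving `CC(=O)[C@@H]1[C@@H](CC#N)[C@H](C)CN1C` on path 4 and `CC(=O)[C@H]1[C@@H](CC#N)[C@H](C)CN1C` on path 3. In the other pairing, drawn as `C/[N+:8]([CH2-:9])=[CH:6]/[C:3](C)=O.C/[CH:1]=[CH:2]/CC#N>>C[N:8]1[CH2:9][C@H:2](CC#N)[C@@H:1](C)[C@@H:6]1[C:3](C)=O`, C6-C1 and C9-C2 form, giving `CC(=O)[C@H]1[C@H](C)[C@@H](CC#N)CN1C` on path 1 and `CC(=O)[C@H]1[C@@H](C)[C@H](CC#N)CN1C` on path 2. Path 4 and path 2 have exo transition states, path 3 and path 1 endo ones, and in all four transition states the acetyl carbonyl group is s-cis to the reacting C6-N8 double bond. Two questions stay open. How far have the two new bonds come at each transition state, and how high is each barrier?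

By bond order is meant the Wiberg bond order in the IAO basis, by charge the IAO charge, at B3LYP-D3(BJ)/def2-SVP. Take the saddle point of path 4, where the optimised structure has lengths of 2.52 Å for C6-C2 and 2.21 Å for C9-C1 at the transition state of path 4. Path 3, with the same two bonds forming, shows lengths of 2.68 Å for C6-C2 and 2.09 Å for C9-C1 at the transition state of path 3. Turning to the other pairing, path 1 has lengths of 2.50 Å for C6-C1 and 2.22 Å for C9-C2 at the transition state of path 1, and path 2 has lengths of 2.64 Å for C6-C1 and 2.11 Å for C9-C2 at the transition state of path 2. As for the place of these saddle points along the reaction, the transition state is early in all four paths.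

The methylene end C9 can be followed across the series. Path 4 has C9 with a charge of -0.21 e at the transition state of path 4, and path 3 has C9 with a charge of -0.18 e at the transition state of path 3. In the other pairing, path 1 has C9 with a charge of -0.20 e at the transition state of path 1, and path 2 has C9 with a charge of -0.18 e at the transition state of path 2.

How high are the barriers? The level is ωB97M-V/def2-TZVP//B3LYP-D3(BJ)/def2-SVP in the gas phase, the energies are given in electronic energy and a barrier is counted from the separated molecules, unless something else is named. In the one pairing, the exo saddle point comes with a barrier on path 4 of 5.3 kcal/mol in electronic energy above the separated molecules at ωB97M-V/def2-TZVP//B3LYP-D3(BJ)/def2-SVP in the gas phase. Its endo partner shows a barrier on path 3 of 7.4 kcal/mol in electronic energy above the separated molecules at ωB97M-V/def2-TZVP//B3LYP-D3(BJ)/def2-SVP in the gas phase. In the other pairing, the endo saddle point comes with a barrier on path 1 of 6.3 kcal/mol in electronic energy above the separated molecules at ωB97M-V/def2-TZVP//B3LYP-D3(BJ)/def2-SVP in the gas phase. Its exo partner shows a barrier on path 2 of 6.5 kcal/mol in electronic energy above the separated molecules at ωB97M-V/def2-TZVP//B3LYP-D3(BJ)/def2-SVP in the gas phase.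

How wide is the series? Across the four paths the calculation spans a range of 2.1 kcal/mol between the lowest and the highest value of the barrier in electronic energy above the separated molecules at ωB97M-V/def2-TZVP//B3LYP-D3(BJ)/def2-SVP in the gas phase in the series. Now path 4 and path 1 side by side, one from each pairing. The barrier in electronic energy above the separated molecules at ωB97M-V/def2-TZVP//B3LYP-D3(BJ)/def2-SVP in the gas phase of path 1 and that of path 4 lie 0.9 kcal/mol apart, which counts as about the same. Path 4 and path 1 lie too close to name a winner. Within the one pairing, the barrier in electronic energy above the separated molecules at ωB97M-V/def2-TZVP//B3LYP-D3(BJ)/def2-SVP in the gas phase on path 3, 7.4 kcal/mol, is higher than that on path 4, 5.3 kcal/mol. Path 2 set beside path 4 gives a further comparison: the barrier in electronic energy above the separated molecules at ωB97M-V/def2-TZVP//B3LYP-D3(BJ)/def2-SVP in the gas phase on path 2, 6.5 kcal/mol, is higher than that on path 4, 5.3 kcal/mol. Within the other pairing, the barrier in electronic energy above the separated molecules at ωB97M-V/def2-TZVP//B3LYP-D3(BJ)/def2-SVP in the gas phase on path 2, 6.5 kcal/mol, and that on path 1, 6.3 kcal/mol, are about the same.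

What sets the transition states apart at the new bonds? Which of the two has come further on each path? C9-C1 is further along than C6-C2 at the transition state of path 3, and C9-C2 is further along than C6-C1 at the transition state of path 2. Path 4 and path 1 have their own pairs of lengths: C9-C1 at the transition state of path 4, 2.21 Å, is shorter than C6-C2, 2.52 Å, and C6-C1 at the transition state of path 1, 2.50 Å, is longer than C9-C2, 2.22 Å.

What do the four products come to in energy? Path 4 has a reaction energy of -57.0 kcal/mol in electronic energy between the separate, relaxed molecules of the two sides at ωB97M-V/def2-TZVP//B3LYP-D3(BJ)/def2-SVP in the gas phase on path 4. Path 3 shows a reaction energy of -55.6 kcal/mol in electronic energy between the separate, relaxed molecules of the two sides at ωB97M-V/def2-TZVP//B3LYP-D3(BJ)/def2-SVP in the gas phase on path 3. Path 1 comes to a reaction energy of -57.8 kcal/mol in electronic energy between the separate, relaxed molecules of the two sides at ωB97M-V/def2-TZVP//B3LYP-D3(BJ)/def2-SVP in the gas phase on path 1. Path 2 has a reaction energy of -56.1 kcal/mol in electronic energy between the separate, relaxed molecules of the two sides at ωB97M-V/def2-TZVP//B3LYP-D3(BJ)/def2-SVP in the gas phase on path 2.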